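`CC[CH:5]=[N+:4]=[N-:2].c1coc(C[C:8]#[CH:3])n1`

Let us begin with what stays the same in both reactions: the alkyne `c1coc(C[C:8]#[CH:3])n1`, with its reacting carbons C8 and C3, and the diazo unit C5, N4, N2 that meets it. We write the ethyl member on the board, `CC[CH:5]=[N+:4]=[N-:2].c1coc(C[C:8]#[CH:3])n1>>CC[C@@H:5]1[N:4]=[N:2][CH:3]=[C:8]1Cc1ncco1`, and beside it the hydrogen member, `[CH2:5]=[N+:4]=[N-:2].c1coc(C[C:8]#[CH:3])n1>>c1coc(C[C:8]2=[CH:3][N:2]=[N:4][CH2:5]2)n1`.

Reading across each arrow, C5-C8 forms and N2-C3 forms, and a ring of five atoms closes. The one change sits on C5. In the ethyl member that carbon carries an ethyl group and one hydrogen; in the hydrogen member it carries two hydrogens. C5 gains a bond in this reaction. The change therefore stands directly on a reacting atom, with nothing between it and the new bond.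

Two questions go on the board. What does the ethyl group do to the barrier? And what do the two new bonds look like at each transition state?

We take the energy question now. What follows is electronic energy at ωB97M-V/def2-TZVP on geometries from B3LYP-D3(BJ)/def2-SVP in the gas phase, with each barrier counted from the separated molecules, wherever nothing else is named. In the calculation, from the hydrogen member to the ethyl member the barrier in electronic energy above the separated molecules at ωB97M-V/def2-TZVP//B3LYP-D3(BJ)/def2-SVP in the gas phase goes down by 3.8 kcal/mol, from 16.0 kcal/mol to 12.2 kcal/mol.

Next we look at the two transition states. The ethyl group stands on C5. The bond to ask about is C5-C8. Here we find that C5-C8 at the transition state of the ethyl member, 2.27 Å, is longer than that bond at the transition state of the hydrogen member, 2.22 Å.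

Then we cross to the other end of the diazo unit, where N2 meets the terminal alkyne carbon C3. For this bond, N2-C3 at the transition state of the hydrogen member, 2.36 Å, is longer than that bond at the transition state of the ethyl member, 2.31 Å.

How far has each bond come in its change? By bond order is meant the Wiberg bond order in the IAO basis, at B3LYP-D3(BJ)/def2-SVP. On that measure, the two members are about the same in the share of its change in bond order that C5-C8 has made and the share of its change in bond order that N2-C3 has made, all at the transition state. And where do the two saddle points stand along the path? We see that the transition state is early in both members.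

Now we follow each path down to its ring. For the end of the step, the calculation has it that the reaction energy in electronic energy between the separate, relaxed molecules of the two sides at ωB97M-V/def2-TZVP//B3LYP-D3(BJ)/def2-SVP in the gas phase for the hydrogen member, -57.9 kcal/mol, is higher than that for the ethyl member, -60.8 kcal/mol.

From the calculation we add a second pair of barriers to the board: the barrier in electronic energy above the separated molecules at B3LYP-D3(BJ)/def2-SVP in the gas phase for the ethyl member, 8.3 kcal/mol, is lower than that for the hydrogen member, 11.9 kcal/mol.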